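The forecaster could see the drawn structures, the bonds that change, the method and the medium; it saw no energy, no optimised geometry and no bond order. The reactant `[CH3:2][C@H:8]1C[C@H:4]1[C:5]#[N:1]` is a three-membered carbon ring that carries a methyl group on C8 and a cyano group on the neighbouring ring carbon C4. The product `[C:5]1=[CH:4]C[CH2:8][CH2:2][N:1]=1` is a six-membered ring in which N1, C5 and C4 stand in a row joined by two double bonds. The labelled reaction is `C1[C@H:8]([CH3:2])[C@@H:4]1[C:5]#[N:1]>>C1[CH2:8][CH2:2][N:1]=[C:5]=[CH:4]1`. To get from one to the other, the ring bond C8-C4 breaks, the methyl bond C2-H2 breaks, the bond C8-H2 forms on the adjacent carbon, and C2-N1 forms and closes the new ring. In the drawing the triple bond C5-N1 drops to a double bond, and C4-C5 rises to a double bond.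

The forecaster reasoned that the cumulated unit of the product would have to bend inside its ring, so that the step should cost energy overall. From this it inferred that the transition state should be late. The forecaster pictured the migrating hydrogen closer to its destination C8 than to its origin C2. It expected C2-N1 to be on its way to a bond at that point. For the barrier, the forecaster argued that a shift of hydrogen between two adjacent saturated carbons should be costly in itself. It thought that opening the three-membered ring would give some of this back. The forecaster judged that the methyl carbon would have to reach the distant nitrogen while its hydrogen departs, and that this demand should push the barrier up.

The geometry of the saddle point comes before any energy. There the reacting atoms form a ring of six atoms. For the migrating hydrogen, the optimised structure has C8-H2 measuring 1.25 Å at the transition state, beside C2-H2 measuring 1.44 Å. On the hydrogen's new bond, the forecast of 1.35 Å for C8-H2 is 0.10 Å longer than the calculated value and counts as a hit. The ring-closing contact is the next question, and the same structure shows C2-N1 measuring 2.63 Å, set against C2-N1 measuring 1.50 Å at the product end of the path. The blind forecast of 1.95 Å for C2-N1 at the transition state is 0.68 Å shorter than the calculated value. The opening ring bond appears with C8-C4 measuring 2.23 Å, against C8-C4 measuring 1.53 Å at the reactant end of the path.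

How far each bond has come is told by bond orders, and by bond order is meant the Wiberg bond order in the IAO basis, by charge the IAO charge, at B3LYP-D3(BJ)/def2-SVP. For the two breaking bonds, C8-C4 stands at 76% of its change in bond order at the transition state, and C2-H2 stands at 62% of its change in bond order. For the two forming bonds, C8-H2 stands at 57% of its change in bond order, whereas C2-N1 stands at 19% of its change in bond order. The sequence of events is also given by the calculation: along the path C8-C4 changes before C2-N1, and along the path C8-H2 changes before C2-N1. The path runs in two stages through a single transition state, with no minimum between them. On average the four forming and breaking bonds stand at 53% of their change in bond order at the transition state. As to the place of the saddle point on the path, the blind forecast that the transition state would be late does not hold: the saddle point is central.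

The energies remain, and a convention applies to them: unless something else is named, an energy here is an electronic energy at ωB97M-V/def2-TZVP on geometries from B3LYP-D3(BJ)/def2-SVP in the gas phase, and a barrier is counted from the minimum at the reactant end of the path. The two ends of the path are separated by a reaction energy in electronic energy between the minima at the two ends of the path at ωB97M-V/def2-TZVP//B3LYP-D3(BJ)/def2-SVP in the gas phase that comes to 38.5 kcal/mol. The climb to the saddle point comes out as a barrier of 84.5 kcal/mol in electronic energy above the minimum at the reactant end of the path at ωB97M-V/def2-TZVP//B3LYP-D3(BJ)/def2-SVP in the gas phase. Against this figure, the blind forecast of 72.0 kcal/mol for the barrier in electronic energy above the minimum at the reactant end of the path at ωB97M-V/def2-TZVP//B3LYP-D3(BJ)/def2-SVP in the gas phase lies 12.5 kcal/mol under the calculated value.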